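Let us start with the bonds. We draw `N#CC[CH2:2][C:5]#[N:1]` on the left of the board and `N#CC[CH2:2][N+:1]#[C-:5]` on the right. On the left the methylene carbon C2 is bonded to the cyano carbon C5, and C5 carries the triple bond to N1. On the right C2 is bonded to N1, which now bears a formal positive charge, and C5 sits at the end of the chain with a formal negative charge. Reading across, N1-C2 forms and C5-C2 breaks. The other cyano group, at the opposite end of the chain, is drawn the same way on both sides. C2, C5 and N1 are the reacting atoms, and at the saddle point they make a ring of three atoms. Which other reactions change these same two bonds, and what can they tell us about this one?

The members of the class share this much: N1-C2 forms, and C5-C2 breaks, from one reactant molecule, in the data set of Grambow, Pattanaik and Green, computed anew at B3LYP-D3(BJ)/def2-SVP. Nothing else is shared by rule. The numbers of the class are counted over 49 of the reactions of this class from the data set of Grambow, Pattanaik and Green that we have computed anew, drawn by lot, each with a path of our own that joins its two ends.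

We need a convention for the energies: barriers are counted from the minimum at the reactant end of the path; unless something else is named they are given in electronic energy, in the gas phase, at ωB97M-V/def2-TZVP//B3LYP-D3(BJ)/def2-SVP.

How good a guide is such a collection to one of its own members? The test is to hide a member, take the median of the rest as its barrier, and see how big the miss is. Done this way, the card shows a mean absolute error of 6.3 kcal/mol for the card's own estimate of the barrier in electronic energy (the median of the other members), each member left out in turn. Counted another way, for 45% of the members the left-out estimate lies within two kcal/mol of the calculated barrier.

Now the anchor itself. Over these reactions we find a median barrier of the class of 58.4 kcal/mol in electronic energy above the minimum at the reactant end of the path. Toward the bottom of the spread stands a 10th-percentile barrier of the class of 50.4 kcal/mol. On the side of the reaction energies there is a median reaction energy of the class of 20.3 kcal/mol in electronic energy.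

What does that say for our dinitrile, with its own entry taken out of the count? Here the class card's estimate of 58.4 kcal/mol for the barrier in electronic energy above the minimum at the reactant end of the path at ωB97M-V/def2-TZVP//B3LYP-D3(BJ)/def2-SVP in the gas phase, made without this reaction, came out 0.2 kcal/mol too low.

Then we turn to the reaction's own path. For the climb to the three-atom ring the calculation finds a barrier of 58.6 kcal/mol in electronic energy above the minimum at the reactant end of the path at ωB97M-V/def2-TZVP//B3LYP-D3(BJ)/def2-SVP in the gas phase. From one end of the path to the other we get a reaction energy of 20.3 kcal/mol in electronic energy between the minima at the two ends of the path at ωB97M-V/def2-TZVP//B3LYP-D3(BJ)/def2-SVP in the gas phase.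

The lengths remain. How far apart are the atoms of the two changing bonds at the saddle points? The collection has a median N1-C2 length of 1.85 Å at the transition states of the class and a median C5-C2 length of 1.80 Å. For the forming bond in our case, the class card's estimate of 1.85 Å for N1-C2 at the transition state, made without this reaction, came out exactly right. For the breaking bond, the class card's estimate of 1.80 Å for C5-C2 at the transition state, made without this reaction, came out 0.01 Å too long. The optimised saddle point of this reaction has N1-C2 at 1.85 Å and C5-C2 at 1.79 Å at the transition state.

One more question concerns how far the two bonds have changed there, and for that we need a yardstick: the bond orders are of Wiberg's kind, in the IAO basis, at B3LYP-D3(BJ)/def2-SVP. By that yardstick, at the transition state, C5-C2 and N1-C2 are about equally far along, and this is a central transition state.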